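On seeing `[H]/[N:6]=[C:1](/[C-:2]=[NH2+:8])[CH:9]=C` beside `C=[CH:9][NH:6][C:1]#[C:2][NH2:8]`, the forecaster thought of a shift of the vinyl group from one atom to its neighbour. The drawn structures say what must happen. C9 is bonded to C1 in the reactant and to N6 in the product. C9-C1 breaks and N6-C9 forms, while C1 and N6 stay bonded throughout.

How would the saddle point look? The forecaster pictured a bridge of three atoms, in which the migrating carbon would be bound in part to both of its partners. It reasoned that the bridge should be roughly symmetric. The forecaster expected the breaking bond to be clearly stretched, and it expected the forming bond to be somewhat longer still. It reasoned that the carbon-nitrogen bond would form somewhat later. On the position along the path, the forecaster argued that a release of energy should pull the saddle point toward the reactant side, but that the bridging would keep it near the midpoint, and it concluded that the transition state would be central.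

How high would the barrier be? The forecaster reasoned that the pi system of the vinyl group could ease the shift compared with an alkyl group. Against this, it reasoned that the amino group next to the carbene-like carbon should stabilise the reactant, and that the lone pair on the receiving nitrogen would repel the arriving group. The forecaster judged that these effects would balance at the value for a stabilised carbene rearranging through a bridged geometry.

What has to be known at the start is whether the bridge exists at all, and that is a matter of two distances. For reference, the optimised structures have C9-C1 measuring 1.48 Å at the reactant end of the path and N6-C9 measuring 1.40 Å at the product end of the path. At the saddle point, which is marked by a single imaginary frequency of 593i cm-1, the calculation finds N6-C9 measuring 1.78 Å at the transition state. For this new bond, the forecast of 1.98 Å for N6-C9 came out 0.20 Å too long. What of the old bond? The same geometry has C9-C1 measuring 1.53 Å. The forecast of 1.88 Å for C9-C1 came out 0.35 Å too long.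

Distances alone do not say how far each bond has come, and for that a measure of bonding is needed: bond orders are Wiberg bond orders in the IAO basis and charges are IAO charges, at B3LYP-D3(BJ)/def2-SVP. The bridge shows a bond order of 0.57 for N6-C9 at the transition state and a bond order of 0.78 for C9-C1. The bridge is thus less symmetric than the forecaster expected. Counted against the two ends of the path, N6-C9 has made 50% of its change in bond order, whereas C9-C1 has made 26% of its change in bond order. By this measure the carbon-nitrogen bond leads, so the guess that it would form somewhat later does not hold. Which motion carries the system over the top? In the computed mode, N6-C9 makes up 95% of the stretching of the two forming and breaking bonds in the imaginary mode. For the pair as a whole, the two forming and breaking bonds have made 38% of their change in bond order on average at the transition state. As to where the saddle point lies, the blind forecast that the transition state would be central does not hold: this is an early transition state.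

Does charge move within the bridge? The migrating carbon carries -0.15 e on C9 at the reactant end of the path and -0.02 e on C9 at the transition state. The nitrogen that receives it has -0.45 e on N6 at the reactant end of the path and -0.38 e on N6 at the transition state.

That leaves the energy, and a convention must be fixed before any value is given: barriers are counted from the minimum at the reactant end of the path; unless something else is named they are given in electronic energy, in the gas phase, at ωB97M-V/def2-TZVP//B3LYP-D3(BJ)/def2-SVP. The two ends of the path are separated by a reaction energy in electronic energy between the minima at the two ends of the path at ωB97M-V/def2-TZVP//B3LYP-D3(BJ)/def2-SVP in the gas phase that comes to -2.8 kcal/mol. The climb to the bridge is a barrier in electronic energy above the minimum at the reactant end of the path at ωB97M-V/def2-TZVP//B3LYP-D3(BJ)/def2-SVP in the gas phase that comes to 67.8 kcal/mol. Against that value, the blind forecast of 33.0 kcal/mol for the barrier in electronic energy above the minimum at the reactant end of the path at ωB97M-V/def2-TZVP//B3LYP-D3(BJ)/def2-SVP in the gas phase came out 34.8 kcal/mol too low.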